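`C/[N+:3]([CH2-:9])=[CH:5]/[C:4](C)=O.N#CC[CH:7]=[CH2:2]>>C[N:3]1[CH2:9][CH2:2][C@@H:7](CC#N)[C@@H:5]1[C:4](C)=O`

`C=C/[CH:5]=[N+:3](/C)[CH2-:9].N#CC[CH:7]=[CH2:2]>>C=C[C@H:5]1[N:3](C)[CH2:9][CH2:2][C@@H:7]1CC#N`

One class holds both reactions shown: taken from left to right as drawn, either one is a 1,3-dipolar cycloaddition of an azomethine ylide to an alkene.

The single change between the two structures is the group on C5: the acetyl member has an acetyl group there, attached through its carbonyl carbon C4, and the vinyl member has a vinyl group. On the left-hand side of each reaction stand two separate molecules. One is the azomethine ylide, in which N3 bears a methyl group, a double bond to C5 and a bond to the methylene end C9, with a positive formal charge on N3 and a negative one on C9. The other is the alkene, with its double bond between C7 and C2 and a cyanomethyl group on C7. On the right-hand side stands one molecule, a five-membered ring of N3, C9, C2, C7 and C5. That side has two bonds that the left-hand side has not, C5-C7 and C9-C2, in both members. No bond between two atoms is gone: C7-C2 drops to a single bond, the double bond at N3 is drawn single, and neither N3 nor C9 carries a formal charge. The changed group sits directly on C5, one end of the new C5-C7 bond, on both sides of each reaction.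

Only the level changes; the reaction energies stay electronic and in the gas phase; both reaction energies are defined alike: the difference between the separate, relaxed molecules of the two sides, with the left-hand side subtracted; two reaction energies within 1.0 kcal/mol of each other are too close to call; otherwise the more negative one is named as the lower; the structures of reactants and products were optimised once, at B3LYP-D3(BJ)/def2-SVP, and both levels use them.

The acetyl member's reaction energy at B3LYP-D3(BJ)/def2-SVP amounts to -53.4 kcal/mol, the vinyl member's to -63.2 kcal/mol; the vinyl member's reaction energy is the lower of the two, by 9.8 kcal/mol.

At ωB97M-V/def2-TZVP, -59.2 kcal/mol is computed as the reaction energy of the acetyl member, -71.1 kcal/mol as that of the vinyl member: the vinyl member is lower in reaction energy by 11.9 kcal/mol.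

The difference, the vinyl member's reaction energy less the acetyl member's, is itself a reaction energy: that of a formal exchange, the vinyl member's reaction run forwards and the acetyl member's run backwards.

The acetyl member's reaction energy shifts by -5.8 kcal/mol between B3LYP-D3(BJ)/def2-SVP and ωB97M-V/def2-TZVP; the vinyl member's shifts by -7.9 kcal/mol; that takes the difference from -9.8 kcal/mol to -11.9 kcal/mol: a change of 2.1 kcal/mol.

For this class the count runs over 381 pairs, which draw on 354 reactions: 0.6 kcal/mol is the median size of a difference's change, 6.8 kcal/mol that of a reaction energy's shift; in eight pairs out of ten the change is 1.3 kcal/mol or less; a lower member can be named at B3LYP-D3(BJ)/def2-SVP in 298 pairs: at ωB97M-V/def2-TZVP the same member is lower in 265, the other in 1, and the call is too close in 32; this pair was itself counted.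

For a pair of the class that was not counted, the difference at B3LYP-D3(BJ)/def2-SVP is kept as the estimate at ωB97M-V/def2-TZVP, with 1.3 kcal/mol either way covering eight cases out of ten; of the 298 ranked pairs the ranking survives in 265; single reaction energies are shifted at least twice as much, 6.8 kcal/mol against 0.6 kcal/mol in the median; the 1.3 kcal/mol reflects how the differences scatter, not how accurate either level is.

Carried over unchanged, this pair's difference would be off by 2.1 kcal/mol, outside the 1.3 kcal/mol allowed; the vinyl member stays the lower member, at B3LYP-D3(BJ)/def2-SVP and at ωB97M-V/def2-TZVP.

How often such an estimate holds was counted on some computed cases of the class; for further cases it may hold less often.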